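For the step `C[c:5]1[n:1][n:6][n:2](-c2cccc(C#N)c2)[n:9]1>>C[C:5]#[N+:9][N-:2]c1cccc(C#N)c1.[N:1]#[N:6]`, how far along the path from the reactant to the products does the saddle point lie, and where does that place this step among its like?

Two bonds have to be broken, C5-N1 and N2-N6, and no bond forms between atoms that are apart in the reactant. Two further pairs of atoms stay bonded but are drawn differently at the two ends of the step, C5-N9 and N6-N1.

As drawn, from left to right, this step is a loss of dinitrogen from a 2,5-disubstituted tetrazole to a nitrile imine.

The reactant holds a five-membered ring of one carbon and four nitrogens. Walking round that ring from the carbon, the atoms run C5, N1, N6, N2, N9 and back to C5. C5 carries a methyl group. N2 carries a benzene ring, and that benzene ring bears a cyano group in the meta position relative to N2. N1, N6 and N9 carry no substituent. Each breaking bond therefore has a substituted ring atom at one end and a bare nitrogen at the other: C5-N1 runs from the methyl-bearing carbon to N1, and N2-N6 runs from the aryl-bearing nitrogen to N6. The two bare ends, N1 and N6, are neighbours in the ring, and they stand between C5 and N2.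

Cutting C5-N1 and N2-N6 takes that neighbouring pair out of the ring, so one molecule gives two. The pair leaves as dinitrogen, in which N6-N1 is drawn as a triple bond. The three remaining ring atoms stay joined as an open chain, with C5 at one end, N9 in the middle and N2 at the other end. This chain is the nitrile imine. In it C5-N9 is drawn as a triple bond, N9 carries a formal positive charge and N2 a formal negative charge, and the chain as a whole is neutral. C5 keeps its methyl group and N2 keeps its benzene ring. The cyano group stands on that benzene ring in both the reactant and the product, and none of its bonds is among those that change. No hydrogen moves anywhere in the step.

Energies are electronic, at B3LYP-D3(BJ)/def2-SVP in the gas phase, counted from the minimum at the reactant end of the path; how far a bond has come means the share made of its change in Wiberg bond order between the path's two ends. 37.3 kcal/mol is the barrier, +15.9 kcal/mol the reaction energy. At the saddle point C5-N1 measures 1.77 Å (bond order 0.54) and N2-N6 measures 2.20 Å (bond order 0.30). 68%: so far, on the mean, the two breaking bonds have come at the saddle point; over 74 steps of the class, computed alike, the median is 68%, and the middle eight tenths run from 67% to 71%: this step lies at that median. Cut in two at their median reaction energy, +20.4 kcal/mol, these steps part so: the less uphill half has its saddle points at a median of 68%, the other half at 69%: in this class the two halves do not part clearly; this step is of the less uphill half. Over 87 classes computed alike the classes' saddle points lie at a median of 27% in the most downhill third of the classes, by their median reaction energies (-107.9 kcal/mol to -31.5 kcal/mol), of 39% in the middle third and of 51% in the third at the uphill end (-9.5 kcal/mol to +39.7 kcal/mol); this step's class, at +20.4 kcal/mol, stands in the last third; for related steps textbooks know this direction, the more downhill the earlier the saddle point, as the Hammond postulate.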